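Student: In this radical, which bond closes, and how high is the barrier?

Tutor: Start with what the drawing puts around the reacting atoms: `c12cc(cc(O)c1oc1c3oc4cc(OC[CH:2]=[CH2:4])[c:6]c(c4oc3cc(O)c1o2)O)O>>C1Oc2[c:6]([C@H:2]1[CH2:4])c(c1oc3c(oc1c2)c1oc2c(oc1c(c3)O)cc(O)cc2O)O`. C6 is a ring carbon that carries the radical. One neighbouring ring carbon bears a hydroxyl group, and the other bears the allyloxy group. In that group an oxygen and a methylene link the ring to C2, and C2 is double-bonded to the terminal carbon C4. Between the two sides, C2-C6 forms and C4-C2 becomes single, which puts the radical on C4 in the product. The step is a closure of a five-membered ring by an aryl radical onto an allyl group.

Now reason from the structures as the forecaster did. The forecaster reasoned that a very reactive aryl radical should gain much by trading a pi bond for a stronger sigma bond, and it expected a low barrier from that. The forecaster thought the short link would cost some twisting of the alkene. It also expected a small penalty in free energy from frozen rotations. The forecaster judged that the forming bond should stay long, though the ring constraint should pull it in somewhat.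

So look at the transition state. The optimised transition state has C2-C6 at 2.40 Å in the transition state, beside C4-C2 at 1.34 Å at the saddle point. The guess of 2.32 Å for C2-C6 proved 0.08 Å too short. The reactant shows C4-C2 of length 1.32 Å at the reactant end of the path. The product has C2-C6 measuring 1.52 Å at the product end and C4-C2 measuring 1.48 Å at the path's end.

Now the height: the measure is gas-phase free energy (298 K and 1 atm, Grimme's treatment of low modes), from the starting minimum. Both geometries and energies were taken from a neural network potential, OrbMol v2. The step faces a 1.8 kcal/mol barrier. For the climb itself, the blind forecast of 6.0 kcal/mol for the barrier lay 4.2 kcal/mol too high. As for where the step finishes, the calculation yields a -35.9 kcal/mol reaction energy from start to end of the path. The path started from one starting conformer. The potential was trained to match ωB97M-V in def2-TZVPD.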